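`O[CH2:8]O.N=[C:6]=[N:1]CN`

The bonds to be made and broken here, C8-C6, N1-H8 and C8-H8, stand between the named atoms of `O[CH2:8]O.N=[C:6]=[N:1]CN>>[H]/N=[C:6](/[NH:1]CN)[CH:8](O)O`. Sorted by what happens to the bonds, this step stands with steps that start from two molecules, from a public data set, recomputed at one level, in which likewise a carbon-carbon bond forms, a hydrogen-nitrogen bond forms, a carbon-hydrogen bond breaks and a carbon-nitrogen double bond becomes a single bond. The class takes in which changing bonds share an atom and leaves out all else in a structure; in size the members go up to 10 non-hydrogen atoms.

What are the two molecules? The first, `O[CH2:8]O`, is methanediol. Its one carbon, C8, bears two hydroxyl groups and two hydrogens, and H8 is one of those hydrogens. The second, `N=[C:6]=[N:1]CN`, is a carbodiimide. Its central carbon, C6, stands between two nitrogens, with a double bond to each. One of these nitrogens, N1, bears an aminomethyl group, a methylene carbon that carries an amino group. The other nitrogen bears a hydrogen.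

Which change falls on which atoms? C8-H8 breaks. C8-C6 forms and joins the two molecules at their carbons. N1-H8 forms, and N1-C6 drops to a single bond.

What shape do the reacting atoms take at the saddle point? There, C8, H8, N1 and C6 form a ring of four atoms.

What is new in the product, `[H]/N=[C:6](/[NH:1]CN)[CH:8](O)O`? The two molecules are now one, an amidine. C8 bears C6, one hydrogen and the two hydroxyl groups. N1 bears the former H8 and the aminomethyl group, with a single bond to C6. C6 bears C8 and N1, and has a double bond to the other nitrogen.

The two barriers are taken from the separated molecules; one level serves throughout, B3LYP-D3(BJ)/def2-SVP, for geometries and harmonic frequencies too; free energies are for ideal gases at 1 atm each, 298.15 K; in this class two molecules meet at the saddle point. From electronic to Gibbs free energy a barrier adds three changes: zero-point energy, thermal enthalpy, and entropy times minus the temperature. The electronic barrier of this step, 71.7 kcal/mol, becomes 79.0 kcal/mol in free energy: the correction amounts to +7.3 kcal/mol. Taken alone the entropy term amounts to +10.9 kcal/mol; joining two freely moving molecules into one unit at the saddle point trades translation and rotation for vibration. 75 of this class's steps give a median correction of +9.0 kcal/mol; their middle four fifths span +7.4 kcal/mol to +11.2 kcal/mol; the step told here lies under that range. To estimate a further step of this class, add 9.0 kcal/mol to its electronic barrier and expect to be within 2.2 kcal/mol, as for at least four in five counted steps. Checked on this step itself: 80.7 kcal/mol from the rule, 79.0 kcal/mol from the calculation, a distance of 1.7 kcal/mol, inside the margin; the margin is the greater distance from the median to an end of the range, so a step past the end nearer the median may still fall inside it.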